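`C[CH:4]=[N+:3]=[N-:8].Fc1ccc([C:1](c2ccccc2)=[S:2])cc1`

Take C4-S2 and N8-C1, the two bonds that have to be made in `C[CH:4]=[N+:3]=[N-:8].Fc1ccc([C:1](c2ccccc2)=[S:2])cc1>>C[C@H:4]1[N:3]=[N:8][C@:1](c2ccccc2)(c2ccc(F)cc2)[S:2]1`. The step drawn here, read from left to right, is a 1,3-dipolar cycloaddition of a diazo compound to a thiocarbonyl group. The other way round in which these two partners could join is not computed here, so this calculation says nothing on which way round is preferred.

What are you looking at on the left? One molecule is diazoethane, `C[CH:4]=[N+:3]=[N-:8]`. Follow its chain of three atoms: C4 is double-bonded to N3, and N3 is double-bonded to N8. The formal charges sit on the two nitrogens, plus on N3 and minus on N8. C4 carries a methyl group and one hydrogen. The other molecule, `Fc1ccc([C:1](=[S:2])c2ccccc2)cc1`, is a thiocarbonyl compound: C1 is double-bonded to S2 and carries a phenyl group and a para-fluorophenyl group.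

And on the right? You now have one molecule, `C[C@H:4]1[N:3]=[N:8][C@:1](c2ccccc2)(c2ccc(F)cc2)[S:2]1`, with a ring of five atoms: S2, C1, N8, N3 and C4. Where is the sulfur? S2 stands between the two carbons, with a single bond to each. The two nitrogens lie side by side on the opposite stretch of the ring, joined by a double bond, and the formal charges are gone.

What has to give way for the new bonds? No atom leaves its partner: C4-N3 drops to a single bond, and S2-C1 drops to a single bond. What do the two carbons look like now? C4 has four different neighbours, namely methyl, hydrogen, N3 and S2, and C1 has S2, N8 and its two rings. Both are drawn as stereocentres.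

The comparison is of electronic energies in the gas phase; reaction energies are differences between the separate, relaxed molecules of the two sides; one set of geometries, optimised at B3LYP-D3(BJ)/def2-SVP, serves both levels. This step's reaction energy is -25.5 kcal/mol at B3LYP-D3(BJ)/def2-SVP and -33.3 kcal/mol at ωB97M-V/def2-TZVP: the reaction energy shifts by -7.8 kcal/mol. Among the 71 steps counted for this class, the same change of level shifts the reaction energy by -5.2 kcal/mol in the median, by -6.2 kcal/mol to -4.2 kcal/mol in eight of ten; this step is not among those counted; it lies under that span. On a further step of the class, the class's rule gives its reaction energy at ωB97M-V/def2-TZVP as the one at B3LYP-D3(BJ)/def2-SVP less 5.2 kcal/mol, allowing 1.0 kcal/mol, that span's farthest reach from its median; what the margin covers is the shift's spread among the counted steps, not the error of either level. On this step: -25.5 kcal/mol less 5.2 kcal/mol gives -30.7 kcal/mol, against -33.3 kcal/mol at ωB97M-V/def2-TZVP; 2.6 kcal/mol apart, outside the margin.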